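The question is how high the barrier of the step `N#Cc1ccc([N:7]=[N+:9]=[N-:6])cc1.C[C:3](CC#N)=[CH2:8]>>C[C@@:3]1(CC#N)[N:6]=[N:9][N:7](c2ccc(C#N)cc2)[CH2:8]1` stands and what its transition state looks like.

The forecaster reasoned that the cyano group para to the azide on the aryl ring would lower the empty orbitals of the dipole and make it a better acceptor. As drawn, from left to right, this step is a 1,3-dipolar cycloaddition of an azide to an alkene. Partner A is `N#Cc1ccc([N:7]=[N+:9]=[N-:6])cc1`, which bears N6, N7 and N9, and partner B is `[CH2:8]=[C:3](C)CC#N`, which bears C3 and C8. The drawing can be read directly. N7 carries the aryl ring, N6 is the terminal nitrogen, and N9 stands between them. C3 carries a methyl group and a cyanomethyl group, and C8 is the methylene end of the double bond. The bonds that form are N7-C8 and N6-C3, and the product holds a five-membered ring of N7, N9, N6, C3 and C8.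

The forecaster judged the methyl and cyanomethyl groups to be roughly neutral electronically. It reasoned that the partners would be mismatched only weakly, and that the barrier should be neither exceptionally low nor exceptionally high. The forecaster argued that the two substituents on C3 would stand in the way of N6. It expected an asynchronous transition state with N7-C8 clearly shorter than N6-C3. The forecaster reasoned that the step should be substantially exothermic, so the transition state should lie on the early side of the path.

Now to the calculation. The saddle point has a single imaginary frequency of 391i cm-1. Along the path the bonds change in one stage. At the methylene end the optimised structure has an N7-C8 distance of 2.14 Å at the transition state, and the forecast of 2.15 Å for N7-C8 was 0.01 Å too long, which counts as a hit. At the substituted carbon the calculation arrives at an N6-C3 distance of 2.14 Å, and the forecast of 2.35 Å for N6-C3 was 0.21 Å too long. N7-C8 at the transition state, 2.14 Å, and N6-C3, 2.14 Å, are about the same. The finished ring has an N7-C8 distance of 1.46 Å at the product end of the path and an N6-C3 distance of 1.49 Å.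

How far have the bonds come at the saddle point? By bond order is meant the Wiberg bond order in the IAO basis, by charge the IAO charge, at B3LYP-D3(BJ)/def2-SVP. The two new contacts carry an N7-C8 bond order of 0.33 at the transition state and an N6-C3 bond order of 0.35. Measured as progress, N7-C8 stands at 34% of its change in bond order, and N6-C3 stands at 36% of its change in bond order. On average the two forming bonds stand at 35% of their change in bond order. The bonds inside the two partners carry a C8-C3 bond order of 1.51, an N7-N9 bond order of 1.38 and an N9-N6 bond order of 2.10. The blind forecast that the transition state would be early holds: the saddle point is early.

Next comes the electron count. Across the two partners, partner B has given up 0.07 e of charge at the transition state, and partner A has taken up 0.07 e of charge at the transition state. For the nitrogen with the aryl ring the path has N7 with a charge of -0.25 e at the reactant end of the path and N7 with a charge of -0.17 e at the transition state. For the methylene end it has C8 with a charge of -0.31 e at the reactant end of the path and C8 with a charge of -0.25 e at the transition state. Among the frontier orbitals, the gap from the HOMO of partner A to the LUMO of partner B at B3LYP-D3(BJ)/def2-SVP, 6.8 eV, is larger than the gap from the HOMO of partner B to the LUMO of partner A at B3LYP-D3(BJ)/def2-SVP, 5.3 eV.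

Last comes the energy. Unless something else is named, barriers are counted from the separated molecules and given in electronic energy, in the gas phase, at ωB97M-V/def2-TZVP//B3LYP-D3(BJ)/def2-SVP. The overall step comes with a reaction energy that comes to -32.5 kcal/mol in electronic energy between the separate, relaxed molecules of the two sides at ωB97M-V/def2-TZVP//B3LYP-D3(BJ)/def2-SVP in the gas phase. On the way to the saddle point the partners face a barrier that comes to 19.2 kcal/mol in electronic energy above the separated molecules at ωB97M-V/def2-TZVP//B3LYP-D3(BJ)/def2-SVP in the gas phase. The blind forecast of 20.0 kcal/mol for the barrier in electronic energy above the separated molecules at ωB97M-V/def2-TZVP//B3LYP-D3(BJ)/def2-SVP in the gas phase was 0.8 kcal/mol too high, which counts as a hit.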